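How high is the barrier for `C/[CH:6]=[CH:1]/[CH:7]=[CH:9]/CO.C[C:2]#[C:8]C#N>>C[C@H:6]1[CH:1]=[CH:7][C@@H:9](CO)[C:2](C)=[C:8]1C#N`, and does that number depend on the level of theory?

Start with the bonds. Two have to be made, C6-C8 and C9-C2, and none is drawn as broken. Along the chain, C1-C7 rises to a double bond. C6-C1 drops to a single bond, and C7-C9 drops to a single bond as well. C8-C2 is drawn triple on the left and double on the right. C8 carries the cyano group and C2 a methyl group, while C6 carries a methyl group and C9 the hydroxymethyl group. The product is a six-membered ring. The step drawn here, read from left to right, is a Diels-Alder reaction with an alkyne as the dienophile.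

At the saddle point of this step, the reacting atoms form a ring of six atoms. That saddle point and the minima on both sides were optimised at B3LYP-D3(BJ)/def2-SVP. Every other level here is a single point on those same geometries. Two questions are open: how high is the barrier at the geometry's own level, and what do the other levels give for these structures?

The setting, unless another is named: electronic energy, B3LYP-D3(BJ)/def2-SVP, the gas phase, with a barrier measured from the separated molecules. For this step, the calculation finds a barrier of 16.1 kcal/mol at B3LYP-D3(BJ)/def2-SVP in the gas phase, in electronic energy, above the separated molecules. Now take the single points on the same basis set, one after another. First comes a barrier of 27.1 kcal/mol at B3LYP/def2-SVP//B3LYP-D3(BJ)/def2-SVP in the gas phase, in electronic energy, above the separated molecules. Next stands a barrier of 14.8 kcal/mol at PBE0-D3(BJ)/def2-SVP//B3LYP-D3(BJ)/def2-SVP in the gas phase, in electronic energy, above the separated molecules. The third of this series is a barrier of 20.8 kcal/mol at ωB97X-D/def2-SVP//B3LYP-D3(BJ)/def2-SVP in the gas phase, in electronic energy, above the separated molecules. A different basis set enters with a barrier of 22.6 kcal/mol at ωB97X-D/6-311+G(d,p)//B3LYP-D3(BJ)/def2-SVP in the gas phase, in electronic energy, above the separated molecules.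

Now the reaction energies, in the same order of levels. The geometry's own level has a reaction energy of -60.7 kcal/mol at B3LYP-D3(BJ)/def2-SVP in the gas phase, in electronic energy, between the separate, relaxed molecules of the two sides. The first single point yields a reaction energy of -48.7 kcal/mol at B3LYP/def2-SVP//B3LYP-D3(BJ)/def2-SVP in the gas phase, in electronic energy, between the separate, relaxed molecules of the two sides. Then there is a reaction energy of -70.2 kcal/mol at PBE0-D3(BJ)/def2-SVP//B3LYP-D3(BJ)/def2-SVP in the gas phase, in electronic energy, between the separate, relaxed molecules of the two sides. The series continues with a reaction energy of -67.9 kcal/mol at ωB97X-D/def2-SVP//B3LYP-D3(BJ)/def2-SVP in the gas phase, in electronic energy, between the separate, relaxed molecules of the two sides. The different basis set brings a reaction energy of -63.1 kcal/mol at ωB97X-D/6-311+G(d,p)//B3LYP-D3(BJ)/def2-SVP in the gas phase, in electronic energy, between the separate, relaxed molecules of the two sides.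

How large is each difference in the barrier, set against the geometry's own level? Start with the dispersion term: at B3LYP-D3(BJ)/def2-SVP, in electronic energy, the D3(BJ) dispersion term lowers the barrier, counted from the separated molecules, by 11.0 kcal/mol. Next, with B3LYP-D3(BJ)/def2-SVP as the reference, PBE0-D3(BJ)/def2-SVP//B3LYP-D3(BJ)/def2-SVP gives a barrier, counted from the separated molecules, that is 1.3 kcal/mol lower, in electronic energy in the gas phase. On the same basis set, with B3LYP-D3(BJ)/def2-SVP as the reference, ωB97X-D/def2-SVP//B3LYP-D3(BJ)/def2-SVP gives a barrier, counted from the separated molecules, that is 4.7 kcal/mol higher, in electronic energy in the gas phase. And for the final level, with B3LYP-D3(BJ)/def2-SVP as the reference, ωB97X-D/6-311+G(d,p)//B3LYP-D3(BJ)/def2-SVP gives a barrier, counted from the separated molecules, that is 6.5 kcal/mol higher, in electronic energy in the gas phase.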